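Which groups sit at the reacting atoms of the step drawn as `CC(C)C[C:3]([N-:1][N+:4]#[C:6]C)=[O:8]>>CC(C)C[c:3]1[n:1][n:4][c:6](C)[o:8]1`?

The step drawn here, read from left to right, is a ring closure of an N-acyl nitrile imine to a 1,3,4-oxadiazole.

A methyl group sits on C6, and the triple bond of the reactant joins C6 to N4. An isobutyl group sits on C3, the carbonyl carbon, and O8 is the oxygen of that carbonyl group. The atoms that meet are C6 and O8, and between them along the open chain stand N4, N1 and C3.

What is each molecule? The reactant is an open-chain species with two formal charges, plus on N4 and minus on N1. The product is a neutral molecule with a five-membered ring, and its two nitrogens stand side by side in that ring.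

Which bond is new on the product side? C6-O8 forms and closes the ring, with O8 now bonded to both C3 and C6.

Which bonds are gone? As drawn, no pair of bonded atoms comes apart. The drawn order changes elsewhere: C3-O8 drops to a single bond, N1-C3 rises to a double bond, and C6-N4 goes from triple to double.

Geometries, harmonic frequencies and energies are all computed at B3LYP-D3(BJ)/def2-SVP in the gas phase; for both reaction energies the reactant side's energy is taken off the product side's: a difference between the reactant and the product, each at its lowest located minimum; the class is one in which one molecule becomes another. This step has an electronic reaction energy of -32.6 kcal/mol; with zero-point energy it stands at -30.5 kcal/mol: a correction of +2.1 kcal/mol. Every vibration keeps some energy even at absolute zero, its zero-point energy; no molecule is gained or lost here, so the correction reflects stiffer or softer vibrations, not more or fewer of them. Over all 14,077 computed steps in which one molecule becomes another, whatever their class, none larger than 26 non-hydrogen atoms, 0.0 kcal/mol is the median correction, and from -0.9 kcal/mol to +1.8 kcal/mol lie four in five; for a step whose class is not counted, that gives: the electronic reaction energy as it stands, margin 1.8 kcal/mol. Set apart as this class, 134 counted steps show a median correction of +1.6 kcal/mol, with +1.5 kcal/mol to +1.9 kcal/mol for four in five; this step lies over that range. For a further step of the class: add 1.6 kcal/mol to its electronic reaction energy to obtain the one with zero-point energy; margin 0.3 kcal/mol, as far as that range reaches from the median; what the margin covers is the correction's spread, not the error of a reaction energy. Here the rule by the count of molecules leaves -32.6 kcal/mol as it stands, and the calculation gives -30.5 kcal/mol: a gap of 2.1 kcal/mol, outside that rule's margin of 1.8 kcal/mol. The class's rule, worked likewise: -32.6 kcal/mol plus 1.6 kcal/mol gives -31.0 kcal/mol, 0.5 kcal/mol from the computed -30.5 kcal/mol, outside the class's margin of 0.3 kcal/mol; on this step the class's rule is the closer of the two. On the same geometries the more reliable ωB97M-V/def2-TZVP gives this step an electronic reaction energy of -41.2 kcal/mol.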